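`CN=[C:5]=[N:3]C.Clc1ccc([C:9](=[O:4])[OH:7])cc1`

Which bonds have to be made and broken here? Find N3-H7, C5-O4 and O7-H7 in the drawn reaction: `CN=[C:5]=[N:3]C.Clc1ccc([C:9](=[O:4])[OH:7])cc1>>C/N=[C:5](/[NH:3]C)[O:4][C:9](c1ccc(Cl)cc1)=[O:7]`. The step drawn here, read from left to right, is an addition of a carboxylic acid to a carbodiimide over a ring of six, giving the O-acylisourea.

What do you have on the left? One molecule is the carbodiimide: its central carbon, C5, carries a double bond to N3 and a double bond to a second nitrogen that bears no label, and each of these two nitrogens has one methyl group. The partner is the carboxylic acid, a benzene ring with the carboxyl carbon C9 on one ring carbon and a chlorine on the ring carbon opposite. C9 holds O4 by a double bond and O7 by a single bond, and O7 carries H7. And on the right? There is one product, the O-acylisourea. Which bonds are new? Two of them: N3-H7 forms and C5-O4 forms. Which bond is gone? O7-H7 breaks, as H7 passes from O7 to N3. What becomes of the drawn double bonds? N3-C5 drops to a single bond, O4-C9 drops to a single bond, and C9-O7 rises to a double bond. Now look at C5 in the product: its neighbours are N3, O4 and the unlabelled nitrogen, and the double bond runs to that nitrogen. N3 holds a methyl group, C5 and the former H7. O4 links C5 to C9, and C9 carries the chlorinated benzene ring and O7.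

Reaction energies are differences between the separate, relaxed molecules of the two sides; electronic energies in the gas phase are used throughout; only the level of the energy changes: the geometries are those of B3LYP-D3(BJ)/def2-SVP. The reaction energy of this step is -17.8 kcal/mol at M06-2X/def2-TZVP, -18.9 kcal/mol at ωB97M-V/def2-TZVP: the reaction energy shifts by -1.1 kcal/mol. Over 49 counted steps of this class, the median shift is -1.0 kcal/mol and eight of ten fall between -1.3 kcal/mol and -0.8 kcal/mol; among those counted, this step lies inside that span. On a further step of the class, its reaction energy at M06-2X/def2-TZVP less 1.0 kcal/mol stands for the one at ωB97M-V/def2-TZVP; the margin is 0.3 kcal/mol, as far as that span reaches from the median; the margin is on the shift between the two levels alone, not on how accurate either level is. Applied to this step, the rule turns -17.8 kcal/mol into -18.8 kcal/mol (less 1.0 kcal/mol); the calculation at ωB97M-V/def2-TZVP has -18.9 kcal/mol; 0.1 kcal/mol apart, inside the margin.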